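Two bonds have to form in `O=c1o[cH:6][cH:4][cH:2][cH:8]1.N#C/[CH:9]=[CH:3]/C(F)(F)F>>N#C[C@H:9]1[C@H:8]2C(=O)O[C@H:6]([CH:4]=[CH:2]2)[C@@H:3]1C(F)(F)F`: C8-C9 and C6-C3. In the same step C9-C3 drops to a single bond, C8-C2 and C4-C6 each drop to a single bond, and C2-C4 rises to a double bond. As drawn, from left to right, this step is a Diels-Alder reaction of a 2-pyrone with an alkene.

Which atoms meet which? The ring of `O=c1[cH:8][cH:2][cH:4][cH:6]o1` holds six atoms: C8, C2, C4, C6, the ring oxygen and the carbonyl carbon. C6 is bonded to the ring oxygen, and C8 is bonded to the carbonyl carbon. In `N#C/[CH:9]=[CH:3]/C(F)(F)F`, C9 bears the cyano group and C3 bears the trifluoromethyl group. So the carbon with the cyano group joins C8, the carbon with the trifluoromethyl group joins C6, and the ester group ends up as a bridge between C8 and C6 in `N#C[C@@H]1[C@@H](C(F)(F)F)[C@H]2C=C[C@@H]1C(=O)O2`.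

How high is the saddle point on the way there, and what energy separates the two sides? The saddle point and the minima on both sides were optimised at B3LYP-D3(BJ)/def2-SVP in the gas phase, and every other level here is a single point on those geometries. Unless something else is named, an energy here is an electronic energy at B3LYP-D3(BJ)/def2-SVP in the gas phase and a barrier is counted from the separated molecules. For this step the calculation finds a barrier of 14.3 kcal/mol at B3LYP-D3(BJ)/def2-SVP in the gas phase, in electronic energy, above the separated molecules. The step also comes with a reaction energy of -24.8 kcal/mol at B3LYP-D3(BJ)/def2-SVP in the gas phase, in electronic energy, between the separate, relaxed molecules of the two sides.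

What do the other levels give for this same saddle point? The basis set stays as it is in the next question: what does B3LYP/def2-SVP give? The saddle point stands there with a barrier of 25.4 kcal/mol at B3LYP/def2-SVP//B3LYP-D3(BJ)/def2-SVP in the gas phase, in electronic energy, above the separated molecules. The step carries a reaction energy of -14.9 kcal/mol at B3LYP/def2-SVP//B3LYP-D3(BJ)/def2-SVP in the gas phase, in electronic energy, between the separate, relaxed molecules of the two sides. From B3LYP-D3(BJ)/def2-SVP to B3LYP/def2-SVP//B3LYP-D3(BJ)/def2-SVP the barrier, counted from the separated molecules, rises by 11.1 kcal/mol; both barriers are in electronic energy in the gas phase.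

The next question changes the basis set alone: what does B3LYP-D3(BJ)/def2-TZVP give? Here the computed step has a barrier of 19.8 kcal/mol at B3LYP-D3(BJ)/def2-TZVP//B3LYP-D3(BJ)/def2-SVP in the gas phase, in electronic energy, above the separated molecules. Its two sides are separated by a reaction energy of -16.9 kcal/mol at B3LYP-D3(BJ)/def2-TZVP//B3LYP-D3(BJ)/def2-SVP in the gas phase, in electronic energy, between the separate, relaxed molecules of the two sides. From B3LYP-D3(BJ)/def2-SVP to B3LYP-D3(BJ)/def2-TZVP//B3LYP-D3(BJ)/def2-SVP the barrier, counted from the separated molecules, rises by 5.5 kcal/mol; both barriers are in electronic energy in the gas phase.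

Two levels with other functionals remain, and they share that basis set. What does ωB97M-V/def2-TZVP give? This single point yields a barrier of 19.4 kcal/mol at ωB97M-V/def2-TZVP//B3LYP-D3(BJ)/def2-SVP in the gas phase, in electronic energy, above the separated molecules. For the two sides it yields a reaction energy of -29.7 kcal/mol at ωB97M-V/def2-TZVP//B3LYP-D3(BJ)/def2-SVP in the gas phase, in electronic energy, between the separate, relaxed molecules of the two sides. From B3LYP-D3(BJ)/def2-SVP to ωB97M-V/def2-TZVP//B3LYP-D3(BJ)/def2-SVP the barrier, counted from the separated molecules, rises by 5.1 kcal/mol; both barriers are in electronic energy in the gas phase.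

And what does ωB97X-D/def2-TZVP give for the saddle point and the two sides? The saddle point comes out with a barrier of 22.6 kcal/mol at ωB97X-D/def2-TZVP//B3LYP-D3(BJ)/def2-SVP in the gas phase, in electronic energy, above the separated molecules. The step comes out with a reaction energy of -25.7 kcal/mol at ωB97X-D/def2-TZVP//B3LYP-D3(BJ)/def2-SVP in the gas phase, in electronic energy, between the separate, relaxed molecules of the two sides. From B3LYP-D3(BJ)/def2-SVP to ωB97X-D/def2-TZVP//B3LYP-D3(BJ)/def2-SVP the barrier, counted from the separated molecules, rises by 8.3 kcal/mol; both barriers are in electronic energy in the gas phase.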